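What sits where, as drawn: `C[C:2]([CH:3]=[CH2:7])=[CH2:9].Fc1cc(F)cc(C[CH:6]=[O:5])c1>>C[C:2]1=[CH:3][CH2:7][O:5][C@H:6](Cc2cc(F)cc(F)c2)[CH2:9]1`. The diene `[CH2:7]=[CH:3][C:2](=[CH2:9])C` has a methyl group on C2, and the aldehyde `[O:5]=[CH:6]Cc1cc(F)cc(F)c1` has, on its carbonyl carbon C6, a methylene group leading to a benzene ring with two fluorine atoms. C9 is a direct neighbour of C2, and C7 lies two bonds away from C2, through C3. The group on C2 therefore stands right beside one end of the diene and one atom removed from the other end's neighbour.

The aldehyde stays the same throughout, and only the group on C2 changes. The other four dienes are the formyl one `C=CC(=C)C=O`, the trifluoromethyl one `C=CC(=C)C(F)(F)F`, the chloro one `C=CC(=C)Cl` and the bromo one `C=CC(=C)Br`.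

Shared by all five: two bonds form, C9-C6 and C7-O5, and the reacting atoms make a ring of six atoms at the transition state. As drawn, C9-C2, C3-C7 and C6-O5 each drop to a single bond, and C2-C3 rises to a double bond. The group stays on C2, which ends up as a ring atom in the double bond to C3.

Sorting by what touches C2 gives two groups as drawn. In the methyl, formyl and trifluoromethyl members a carbon atom is bonded to C2. That carbon bears three hydrogens, a double bond to oxygen, or three fluorines. In the chloro and bromo members a halogen atom is bonded to C2 itself.

Open questions for later me: how high is the barrier for each group, does the split by attached atom show up there, and which other quantity moves from member to member alongside it?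

Convention for everything below: energies are given in electronic energy at ωB97M-V/def2-TZVP//B3LYP-D3(BJ)/def2-SVP in the gas phase and a barrier is counted from the separated molecules, unless something else is named. The calculation places the five dienes in rising order of the barrier in electronic energy above the separated molecules at ωB97M-V/def2-TZVP//B3LYP-D3(BJ)/def2-SVP in the gas phase: the chloro member, 22.9 kcal/mol, and the bromo member, 23.0 kcal/mol, and the formyl member, 23.1 kcal/mol, and the methyl member, 23.4 kcal/mol, and the trifluoromethyl member, 23.6 kcal/mol, about the same. The series covers a range of 0.7 kcal/mol between the lowest and the highest value of the barrier in electronic energy above the separated molecules at ωB97M-V/def2-TZVP//B3LYP-D3(BJ)/def2-SVP in the gas phase in the series.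

Now one quantity at a time, starting with the reaction energy. How does it run across the five? Closing the ring, the dienes line up in rising order of the reaction energy in electronic energy between the separate, relaxed molecules of the two sides at ωB97M-V/def2-TZVP//B3LYP-D3(BJ)/def2-SVP in the gas phase: the formyl member, -33.3 kcal/mol, and the trifluoromethyl member, -32.5 kcal/mol, about the same; the bromo member, -30.5 kcal/mol, and the chloro member, -30.3 kcal/mol, and the methyl member, -29.9 kcal/mol, about the same.

Next, the new bond at the diene end beside the group. How long is C9-C6 at the saddle point? The optimised structures have C9-C6 measuring 2.02 Å at the transition state of the methyl member, C9-C6 measuring 2.06 Å at the transition state of the formyl member and C9-C6 measuring 2.06 Å at the transition state of the trifluoromethyl member. With a halogen on C2 they have C9-C6 measuring 2.02 Å at the transition state of the chloro member and C9-C6 measuring 2.03 Å at the transition state of the bromo member.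

How far have the two new bonds come at that point, each on its own? For this, charges are IAO charges and bond orders are Wiberg bond orders in the IAO basis, at B3LYP-D3(BJ)/def2-SVP. Starting with the plain methyl case, C9-C6 stands at 48% of its change in bond order at the transition state of the methyl member, and C7-O5 stands at 32% of its change in bond order. Put as a comparison, at the transition state of the methyl member, C7-O5 is less advanced than C9-C6. Then the chloro diene: C9-C6 stands at 49% of its change in bond order at the transition state of the chloro member, and C7-O5 stands at 33% of its change in bond order. Here too there is a clear call, as at the transition state of the chloro member, C9-C6 is further along than C7-O5. For the bromo diene, C9-C6 stands at 48% of its change in bond order at the transition state of the bromo member, and C7-O5 stands at 34% of its change in bond order. Moving to the carbon groups again, C9-C6 stands at 46% of its change in bond order at the transition state of the formyl member, and C7-O5 stands at 34% of its change in bond order. Likewise, C9-C6 stands at 45% of its change in bond order at the transition state of the trifluoromethyl member, and C7-O5 stands at 36% of its change in bond order. As for the position along the path, the transition state is central in all five members.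

Charges now, one atom at a time. O5 is the atom that takes up the new bond to C7. With a carbon group on C2, the calculation assigns a charge of -0.47 e on O5 at the transition state of the methyl member, a charge of -0.43 e on O5 at the transition state of the formyl member and a charge of -0.44 e on O5 at the transition state of the trifluoromethyl member. With a halogen there, it assigns a charge of -0.46 e on O5 at the transition state of the chloro member and a charge of -0.45 e on O5 at the transition state of the bromo member. Then C9, the direct neighbour of the group's carbon-bearing position C2. The carbon groups come with a charge of -0.30 e on C9 at the transition state of the methyl member, a charge of -0.27 e on C9 at the transition state of the formyl member and a charge of -0.29 e on C9 at the transition state of the trifluoromethyl member. The halogens come with a charge of -0.31 e on C9 at the transition state of the chloro member and a charge of -0.30 e on C9 at the transition state of the bromo member.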